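`Clc1ccc([C:2]2=[CH:4][CH:8]=[CH:5][C@H:9]2[SiH3:6])cc1`

Which bonds change in the step drawn here, and what barrier does the calculation give for it? In the reactant a silyl group sits on C9 and a para-chlorophenyl group sits on its ring neighbour C2: `Clc1ccc([C:2]2=[CH:4][CH:8]=[CH:5][C@H:9]2[SiH3:6])cc1>>Clc1ccc([C@@:2]2([SiH3:6])[CH:9]=[CH:5][CH:8]=[CH:4]2)cc1`. The step drawn here, read from left to right, is a [1,5]-sigmatropic shift of a silyl group around a cyclopentadiene ring.

The reactant is a cyclopentadiene, and both molecules contain a five-membered carbon ring. Going round that ring from the aryl-bearing carbon, the atoms run C2, C4, C8, C5, C9 and back to C2. The double bonds of the reactant are C2-C4 and C8-C5, while C4-C8 and C9-C5 are single. C9 is the saturated ring carbon and a stereocentre as drawn: it bears the silyl group, one hydrogen and its two ring neighbours, C2 and C5. C2 bears the aryl group and no hydrogen. C4, C8 and C5 each bear one hydrogen. The chlorine stands on the aryl ring, para to the carbon joined to C2, and none of its bonds changes. The silyl group keeps its three hydrogens.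

Si6-C9 breaks and Si6-C2 forms, so the silyl group passes from C9 to the adjacent ring carbon C2. C2-C4 drops to a single bond, and C8-C5 drops to a single bond. C4-C8 rises to a double bond, and C9-C5 rises to a double bond. The remaining ring bond stays single. In the product C2 is the saturated ring carbon, bearing both the silyl group and the aryl group, and C9 keeps its hydrogen as a member of the new diene.

The geometries come from B3LYP-D3(BJ)/def2-SVP; the barriers, electronic energies in the gas phase, count from the reactant at its lowest located minimum. From B3LYP/def2-SVP to B3LYP-D3(BJ)/def2-SVP this step's barrier goes from 17.8 kcal/mol to 17.2 kcal/mol: by -0.6 kcal/mol. Among the 212 steps of its class computed alike the median move is -0.4 kcal/mol; between -1.1 kcal/mol and +0.4 kcal/mol lie eight of ten: this step lies inside that span. A small median move, -0.4 kcal/mol: on a next step of this class computed alike allow for 0.8 kcal/mol around the barrier at B3LYP/def2-SVP with the median added: so near the sum came to the barrier at B3LYP-D3(BJ)/def2-SVP in eight of ten or more of these steps. For this step the sum is 17.4 kcal/mol and the barrier at B3LYP-D3(BJ)/def2-SVP 17.2 kcal/mol: 0.2 kcal/mol apart, within the allowance.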